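Look at the drawn step, `CCS[C@H]1C[C@@:6]2(C)[N:8]=[CH:4][C@@H:5]1[N:3]=[N:2]2>>CCS[C@H]1C[C:6](C)=[N:8][CH:4]=[CH:5]1.[N:3]#[N:2]`, and start with what sits on the reacting atoms. C6 carries a methyl group and is also bonded to N2, N8 and a ring methylene. C5, at the other bridgehead, carries a hydrogen and is also bonded to N3, C4 and the ring carbon that bears the ethylthio group. The methyl group therefore stands directly on a reacting atom, while the sulfur group stands on the carbon next to C5. C4 carries a hydrogen, and N2, N3 and N8 carry no substituent. Three bridges of two atoms each join C6 and C5: N2 with N3, N8 with C4, and the methylene with the sulfur-bearing carbon.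

As drawn, from left to right, this step is a retro-Diels-Alder loss of dinitrogen from the bicyclic adduct of an azine and an alkene.

Setting the two sides against each other, C6-N2 breaks and N3-C5 breaks. C6-N8 rises to a double bond, C5-C4 rises to a double bond, C4-N8 drops to a single bond, and N2-N3 rises to a triple bond.

The saddle point and the minima on both sides were optimised at B3LYP-D3(BJ)/def2-SVP, and every other level here is a single point on those geometries. How high is the barrier for this step? How far does that number differ from level to level? And how large is the reaction energy at each level?

Unless something else is named, an energy here is an electronic energy at B3LYP-D3(BJ)/def2-SVP in the gas phase, and a barrier is counted from the reactant at its lowest located minimum.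

Start with a change of basis set alone. Here the calculation finds that set against B3LYP-D3(BJ)/def2-SVP, B3LYP-D3(BJ)/6-31G(d)//B3LYP-D3(BJ)/def2-SVP moves the barrier, counted from the reactant at its lowest located minimum, by 0.4 kcal/mol, which counts as about the same, both in electronic energy in the gas phase. That same basis set also comes with a different functional. In the calculation, set against B3LYP-D3(BJ)/def2-SVP, M06-2X/6-31G(d)//B3LYP-D3(BJ)/def2-SVP raises the barrier, counted from the reactant at its lowest located minimum, by 2.5 kcal/mol, both in electronic energy in the gas phase. A third functional comes next, on the original basis set. Set against B3LYP-D3(BJ)/def2-SVP, PBE0-D3(BJ)/def2-SVP//B3LYP-D3(BJ)/def2-SVP raises the barrier, counted from the reactant at its lowest located minimum, by 3.4 kcal/mol, both in electronic energy in the gas phase. The remaining two levels share a fourth functional on two basis sets. Set against B3LYP-D3(BJ)/def2-SVP, ωB97X-D/6-311+G(d,p)//B3LYP-D3(BJ)/def2-SVP raises the barrier, counted from the reactant at its lowest located minimum, by 3.4 kcal/mol, both in electronic energy in the gas phase. Set against B3LYP-D3(BJ)/def2-SVP, ωB97X-D/def2-TZVP//B3LYP-D3(BJ)/def2-SVP raises the barrier, counted from the reactant at its lowest located minimum, by 3.6 kcal/mol, both in electronic energy in the gas phase.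

That leaves the barriers themselves, with the geometry's own level at the head and the others in the same order. As computed, on the geometries optimised at B3LYP-D3(BJ)/def2-SVP, the saddle point's and those of the minima on both sides, the barrier in electronic energy above the reactant at its lowest located minimum in the gas phase comes to 6.7 kcal/mol at B3LYP-D3(BJ)/def2-SVP, 6.3 kcal/mol at B3LYP-D3(BJ)/6-31G(d), 9.2 kcal/mol at M06-2X/6-31G(d), 10.1 kcal/mol at PBE0-D3(BJ)/def2-SVP, 10.1 kcal/mol at ωB97X-D/6-311+G(d,p) and 10.3 kcal/mol at ωB97X-D/def2-TZVP.

Now the energy between the two sides: the bicyclic reactant against the six-membered ring `CCS[C@@H]1C=CN=C(C)C1` and dinitrogen, `N#N`. The calculation has a reaction energy in electronic energy between the separate, relaxed molecules of the two sides at B3LYP-D3(BJ)/def2-SVP in the gas phase that comes to -34.0 kcal/mol. Next comes a reaction energy in electronic energy between the separate, relaxed molecules of the two sides at B3LYP-D3(BJ)/6-31G(d)//B3LYP-D3(BJ)/def2-SVP in the gas phase that comes to -32.4 kcal/mol. After it stands a reaction energy in electronic energy between the separate, relaxed molecules of the two sides at M06-2X/6-31G(d)//B3LYP-D3(BJ)/def2-SVP in the gas phase that comes to -32.5 kcal/mol. Then comes a reaction energy in electronic energy between the separate, relaxed molecules of the two sides at PBE0-D3(BJ)/def2-SVP//B3LYP-D3(BJ)/def2-SVP in the gas phase that comes to -25.9 kcal/mol. The next entry is a reaction energy in electronic energy between the separate, relaxed molecules of the two sides at ωB97X-D/6-311+G(d,p)//B3LYP-D3(BJ)/def2-SVP in the gas phase that comes to -35.5 kcal/mol. The series closes with a reaction energy in electronic energy between the separate, relaxed molecules of the two sides at ωB97X-D/def2-TZVP//B3LYP-D3(BJ)/def2-SVP in the gas phase that comes to -36.9 kcal/mol.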